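Start with the groups on the reacting atoms in `N#CC[N:8]=[N+:2]=[N-:7].O=[N+]([O-])[CH:9]=[CH2:5]>>N#CC[N:8]1[N:2]=[N:7][CH2:5][C@H:9]1[N+](=O)[O-]`. What sits where? In `N#CC[N:8]=[N+:2]=[N-:7]` a chain of three nitrogens runs N8, N2, N7, and N8 carries a methylene group with a cyano group on it, while N7 is the open end of the chain. In `[CH2:5]=[CH:9][N+](=O)[O-]` C9 carries a nitro group and one hydrogen, and C5 is a methylene end with two hydrogens. Look at the formal charges as well: in the azide N2 is drawn with a positive charge and N7 with a negative one.

As drawn, from left to right, this step is a 1,3-dipolar cycloaddition of an azide to an alkene.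

So which atoms of the two molecules join? You link the two ends of the nitrogen chain to the two carbons of the alkene. N8 bonds to C9, the carbon with the nitro group, and N7 bonds to C5, the methylene end. That makes two new bonds, N8-C9 and N7-C5, and no bond breaks as drawn. What happens to the old multiple bonds? N8-N2 drops to a single bond, and C9-C5 drops to a single bond. Neither the cyano group nor the nitro group has a bond that changes.

What is new in `N#CC[N:8]1[N:2]=[N:7][CH2:5][C@H:9]1[N+](=O)[O-]`? You now have a five-membered ring of N8, N2, N7, C5 and C9. N8 bears the side chain with the cyano group and sits in the ring between N2 and C9. C9 bears the nitro group and one hydrogen, and it is drawn with a defined configuration. C5 bears its two hydrogens, and N2 and N7 now carry no formal charge.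

The geometries come from B3LYP-D3(BJ)/def2-SVP; the barriers, electronic energies in the gas phase, count from the separated molecules.

This step's barrier reads 18.4 kcal/mol at M06-2X/def2-TZVP and 16.8 kcal/mol at ωB97M-V/def2-TZVP, a move by -1.6 kcal/mol.

That move has a median of -2.4 kcal/mol in its class (443 steps computed alike) and runs from -2.7 kcal/mol to -1.9 kcal/mol in eight of ten: this step lies over the upper end of that span.

In eight of ten or more of these steps the class's median, added to the barrier at M06-2X/def2-TZVP, gave the barrier at ωB97M-V/def2-TZVP to within 0.5 kcal/mol: on a next step of the class computed alike allow for that much.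

This step's own sum, 16.0 kcal/mol, misses its barrier at ωB97M-V/def2-TZVP by 0.8 kcal/mol: more than the allowance.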